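The pyridine `COC(=O)Cc1cccc[n:5]1` has its ring nitrogen N5 right beside a ring carbon that carries a methylene group, and that methylene carries a methyl ester. The peracid `C[C:7](=[O:2])[O:6][OH:3]` has C7 bearing a methyl group and the carbonyl oxygen O2. C7 is also joined to O6, O6 is joined to O3, and O3 carries H3. The whole step as drawn is `COC(=O)Cc1cccc[n:5]1.C[C:7](=[O:2])[O:6][OH:3]>>COC(=O)Cc1cccc[n+:5]1[O-:3].C[C:7]([OH:2])=[O:6]`. The step drawn here, read from left to right, is an oxidation of a pyridine at nitrogen to its N-oxide by a peracid. On the right, O3 sits on N5 as the oxide oxygen in `COC(=O)Cc1cccc[n+:5]1[O-:3]`, and the former H3 sits on O2 in `C[C:7](=[O:6])[OH:2]`. Two bonds form and two break: N5-O3 forms, H3-O2 forms, O3-H3 breaks and O3-O6 breaks. O6-C7 rises to a double bond and C7-O2 drops to a single bond.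

The forecaster reasoned that the ester on its saturated carbon would leave N5 a reasonably good nucleophile. It guessed a barrier from these structures. The forecaster reasoned that the lone pair on N5 would attack O3 and that O3-O6 would stretch and break. It expected H3 to move from O3 to O2 within a single stage with one transition state. The forecaster thought the cleavage of O3-O6 would be the earlier event and that H3-O2 would lag behind it. It expected a central transition state.

Now the path, from the reactant end onward. Energies are given in electronic energy at B3LYP-D3(BJ)/def2-SVP in the gas phase and a barrier is counted from the complex of the two partners, unless something else is named. Throughout, by bond order is meant the Wiberg bond order in the IAO basis. For N5, O3 and O6 on the way up, at 26% of the stretch of the path in which the bonds change, the electronic energy at B3LYP-D3(BJ)/def2-SVP in the gas phase is 20.6 kcal/mol above the complex of the two partners, with N5-O3 at 1.98 Å (bond order 0.30), H3-O2 at 1.67 Å (0.13), O3-H3 at 1.00 Å (0.72), O3-O6 at 1.72 Å (0.64).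

Where does the transition state lie? The blind forecast that the transition state would be central does not hold: at the transition state the four forming and breaking bonds stand, on average, at 29% of their change in bond order; under 40% counts as early and over 60% as late, so it is early; the per cent of the stretch measures something else, the place on the way.

Do the bonds change together or one after the other? The blind forecast that O3-O6 would change before H3-O2 along the path holds: along the path H3-O2 lags behind O3-O6. For the two bonds to H3, along the path H3-O2 and O3-H3 change together. As for the shape of the profile, the blind forecast that the path would run in one stage holds: the path has a single stage.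

How high does the climb go? One answer is a barrier of 29.3 kcal/mol above the complex of the two partners, in electronic energy at ωB97M-V/def2-TZVP//B3LYP-D3(BJ)/def2-SVP in the gas phase. The path's own figure is a barrier of 22.3 kcal/mol above the complex of the two partners, in electronic energy at B3LYP-D3(BJ)/def2-SVP in the gas phase. The blind forecast of 20.0 kcal/mol for the barrier in electronic energy above the complex of the two partners at B3LYP-D3(BJ)/def2-SVP in the gas phase turned out 2.3 kcal/mol too low.

Then H3, O3 and O2 are the atoms to look at: at 51% of the stretch of the path in which the bonds change, the electronic energy at B3LYP-D3(BJ)/def2-SVP in the gas phase is 21.8 kcal/mol above the complex of the two partners, with N5-O3 at 1.76 Å (bond order 0.57), H3-O2 at 1.58 Å (0.19), O3-H3 at 1.03 Å (0.67), O3-O6 at 1.96 Å (0.36). The point at 51% of that stretch is not the path's end: its energy stands 51.2 kcal/mol above the minimum at the product end of the path. The calculation gives a reaction energy of -29.4 kcal/mol between the minima at the two ends of the path, in electronic energy at B3LYP-D3(BJ)/def2-SVP in the gas phase.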